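`C[C:10](=[O:9])[CH:2]=[C:6]=[O:8].C[C:5](CC(F)F)=[O:1]>>C[C:10]1=[CH:2][C:6](=[O:8])[O:1][C@@:5](C)(CC(F)F)[O:9]1`

`C[C:10](=[O:9])[CH:2]=[C:6]=[O:8].C[C:5](CC(F)(F)F)=[O:1]>>C[C:10]1=[CH:2][C:6](=[O:8])[O:1][C@:5](C)(CC(F)(F)F)[O:9]1`

The pair shown is made of two reactions of a single class: from left to right as drawn, a [4+2] cycloaddition of an alpha-oxoketene with a carbonyl compound to a 1,3-dioxin-4-one each time.

The single change between the two structures lies in the carbonyl compound: its chain ends in a difluoromethyl group in the difluoromethyl member and in a trifluoromethyl group in the trifluoromethyl member. On the left-hand side of each reaction stand two molecules. One is the alpha-oxoketene, in which the carbonyl carbon C10 bears O9 and a methyl group and is joined through C2 to the ketene carbon C6, which carries O8. The other is the carbonyl compound, whose carbon C5 bears O1, a methyl group and a methylene carbon. The right-hand side of each reaction is one molecule with a six-membered ring that holds two oxygen atoms. Around this ring run C10, C2, C6, O1, C5 and O9. In both members, the right-hand side has two new bonds, O9-C5 and C6-O1. The double bonds C5-O1, O9-C10 and C2-C6 of the left-hand side are gone: each drops to a single bond, and C10-C2 rises to a double bond. The changed group sits on the methylene carbon, which is bonded to C5, on both sides: one carbon away from the carbonyl carbon C5 on the left-hand side, and one carbon away from the ring carbon C5 on the right-hand side.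

A difference of 1.0 kcal/mol or less is too close to call; above that, the lower reaction energy is the more negative or less positive one; what is compared throughout is the electronic reaction energy at B3LYP-D3(BJ)/def2-SVP; in the solvent model no structure is relaxed again: reactants and products stand as optimised in the gas phase; right-hand side less left-hand side, taken between the separate, relaxed molecules of the two sides: that is either member's reaction energy.

The difluoromethyl member has a reaction energy of -31.7 kcal/mol in the gas phase, the trifluoromethyl member one of -32.1 kcal/mol; the two differ by 0.4 kcal/mol: too close to call.

For the reaction energy in a conductor-like polarizable continuum model of acetonitrile the calculation returns -28.5 kcal/mol for the difluoromethyl member and -29.7 kcal/mol for the trifluoromethyl member: the trifluoromethyl member is lower in reaction energy by 1.2 kcal/mol.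

The difference, the trifluoromethyl member's reaction energy less the difluoromethyl member's, is itself a reaction energy: that of a formal exchange, the trifluoromethyl member's reaction run forwards and the difluoromethyl member's run backwards.

The step from the gas phase to the conductor-like model of acetonitrile changes the reaction energy of the difluoromethyl member by +3.2 kcal/mol and that of the trifluoromethyl member by +2.4 kcal/mol; the difference reads -0.4 kcal/mol in the gas phase and -1.2 kcal/mol in the conductor-like model of acetonitrile and so changes by 0.8 kcal/mol.

For this class the count runs over 824 pairs, which draw on 468 reactions: signs aside, the median is 1.7 kcal/mol for a reaction energy's shift and 0.5 kcal/mol for a difference's change, and 1.1 kcal/mol bounds the change in eight pairs out of ten; for the 551 pairs that can be ranked in the gas phase, the ranking in the conductor-like model of acetonitrile is the same in 502, reversed in 1 and too close to call in 48; this pair was itself counted.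

If a further pair from the class is to be judged, the difference in the gas phase serves as the estimate in the conductor-like model of acetonitrile, to within 1.1 kcal/mol eight times out of ten; in 502 of the 551 ranked pairs the lower member stays the same; the 0.5 kcal/mol of a difference compares with 1.7 kcal/mol for a reaction energy on its own: at least double; what is measured is the change of medium, not the error of the continuum model.

This pair's own difference changes by 0.8 kcal/mol between the two settings, within the rule's 1.1 kcal/mol; the call is too close in the gas phase; in the conductor-like model of acetonitrile the lower reaction energy belongs to the trifluoromethyl member.

How often such an estimate holds was counted on some computed cases of the class; for further cases it may hold less often.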